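`COC(=O)C[S@@:3](=O)[O:8][CH2:5][CH:2]=[CH2:4]`

Let us start with what is on the board. S3 carries a doubly bonded oxygen, a methylene that leads on to the methyl ester group, and O8. O8 carries the allyl chain, with C5 as its methylene end, C2 as its middle carbon and C4 as its terminal alkene carbon. Here is the reaction as drawn: `COC(=O)C[S@@:3](=O)[O:8][CH2:5][CH:2]=[CH2:4]>>COC(=O)C[S@:3](=O)([CH2:4][CH:2]=[CH2:5])=[O:8]`. The step drawn here, read from left to right, is a [2,3] rearrangement of an allyl sulfinate to an allyl sulfone.

We read the two sides against each other. C4-S3 forms and C5-O8 breaks. C2-C5 rises to a double bond, C4-C2 drops to a single bond, and O8-S3 rises to a double bond. At the transition state the reacting atoms form a ring of five atoms.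

What should we make of this from the structures alone? The forecaster judged the sulfur-oxygen single bond of the sulfinate ester to be comparatively weak. It reasoned that the sulfone should gain from two strongly polarised sulfur-oxygen bonds. One would expect the trade of a carbon-oxygen bond and a sulfinate for a carbon-sulfur bond and a sulfonyl group to pay well. For the climb, the forecaster thought the cost would lie in stretching the carbon-oxygen bond before the carbon-sulfur bond is well formed. It reasoned that sulfur should be a soft, somewhat reluctant nucleophile at a sulfinate centre. The forecaster argued that a strongly exothermic step should pass through an early transition state and a moderated barrier.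

Now we need energies. What follows is electronic energy at ωB97M-V/def2-TZVP on geometries from B3LYP-D3(BJ)/def2-SVP in the gas phase wherever nothing else is named, with each barrier counted from the reactant at its lowest located minimum. For the saddle point, the calculation finds a barrier in electronic energy above the reactant at its lowest located minimum at ωB97M-V/def2-TZVP//B3LYP-D3(BJ)/def2-SVP in the gas phase that comes to 35.6 kcal/mol. On the height of this saddle point, the blind forecast of 27.0 kcal/mol for the barrier in electronic energy above the reactant at its lowest located minimum at ωB97M-V/def2-TZVP//B3LYP-D3(BJ)/def2-SVP in the gas phase was 8.6 kcal/mol too low.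

From where do we count? The minimum at the reactant end of the path is a starting point of its own, and from it we write a barrier in electronic energy above the minimum at the reactant end of the path at ωB97M-V/def2-TZVP//B3LYP-D3(BJ)/def2-SVP in the gas phase that comes to 34.9 kcal/mol.

Next we ask what other levels make of the same structures. With the saddle point and the minima on both sides kept as optimised at B3LYP-D3(BJ)/def2-SVP, the barrier in electronic energy above the reactant at its lowest located minimum in the gas phase comes to 35.4 kcal/mol at B3LYP-D3(BJ)/def2-SVP, 28.5 kcal/mol at B3LYP-D3(BJ)/def2-TZVP, 42.2 kcal/mol at M06-2X/6-31G(d), 34.8 kcal/mol at ωB97X-D/def2-TZVP and 35.6 kcal/mol at ωB97M-V/def2-TZVP. We can take the shifts one at a time. In electronic energy in the gas phase, the change from B3LYP-D3(BJ)/def2-SVP to B3LYP-D3(BJ)/def2-TZVP//B3LYP-D3(BJ)/def2-SVP lowers the barrier, counted from the reactant at its lowest located minimum, by 6.9 kcal/mol. Next, in electronic energy in the gas phase, the change from B3LYP-D3(BJ)/def2-SVP to M06-2X/6-31G(d)//B3LYP-D3(BJ)/def2-SVP raises the barrier, counted from the reactant at its lowest located minimum, by 6.8 kcal/mol. For the third, in electronic energy in the gas phase, the change from B3LYP-D3(BJ)/def2-SVP to ωB97X-D/def2-TZVP//B3LYP-D3(BJ)/def2-SVP moves the barrier, counted from the reactant at its lowest located minimum, by 0.6 kcal/mol, which counts as about the same.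

Where does the step lead? We write down a reaction energy in electronic energy between the minima at the two ends of the path at B3LYP-D3(BJ)/def2-SVP in the gas phase that comes to 3.1 kcal/mol. We add a reaction energy in electronic energy between the minima at the two ends of the path at ωB97M-V/def2-TZVP//B3LYP-D3(BJ)/def2-SVP in the gas phase that comes to -9.9 kcal/mol. We also note a reaction energy in electronic energy between the separate, relaxed molecules of the two sides at ωB97M-V/def2-TZVP//B3LYP-D3(BJ)/def2-SVP in the gas phase that comes to -10.7 kcal/mol. The blind forecast of -22.0 kcal/mol for the reaction energy in electronic energy between the separate, relaxed molecules of the two sides at ωB97M-V/def2-TZVP//B3LYP-D3(BJ)/def2-SVP in the gas phase was 11.3 kcal/mol too low.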